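`O=C1CC[N+:5](=[CH2:2])[N-:1]1.COC[CH:9]=[CH2:6]`

A carbonyl carbon stands directly on N1 in `O=C1CC[N+:5](=[CH2:2])[N-:1]1`, and a methoxymethyl group stands on C9 in `COC[CH:9]=[CH2:6]`; the product side as drawn is `COC[C@H:9]1[CH2:2][N:5]2CCC(=O)[N:1]2[CH2:6]1`. As drawn, from left to right, this step is a 1,3-dipolar cycloaddition of an azomethine imine to an alkene.

The azomethine imine is built on a ring of five atoms: a carbonyl carbon, two methylene groups and two adjacent nitrogens. In the drawing, N5 bears the formal positive charge and N1 the formal negative charge. C2 lies outside the ring as a methylene carbon, doubly bonded to N5. The alkene partner is allyl methyl ether, with C6 as its methylene end and C9 bearing one hydrogen. On the product side, C2-C9 forms between the methylene carbon of the azomethine imine and the substituted alkene carbon, and N1-C6 forms between the negatively charged nitrogen and the methylene end. C2-N5 drops to a single bond, and C9-C6 drops to a single bond. No bond is lost outright. The product is neutral at both nitrogens and consists of two five-membered rings that share the nitrogen-nitrogen bond. C9 is drawn as a stereocentre, bonded to C2, C6, its hydrogen and the side chain.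

Electronic energies in the gas phase are used throughout; reaction energies are differences between the separate, relaxed molecules of the two sides; the geometries come from B3LYP-D3(BJ)/def2-SVP and stay the same at both levels. At B3LYP-D3(BJ)/def2-SVP this step's reaction energy is -44.6 kcal/mol; at ωB97M-V/def2-TZVP it is -46.6 kcal/mol; the shift is -2.0 kcal/mol. Over 494 counted steps of this class, the shift has a median of -2.0 kcal/mol, eight of ten from -2.9 kcal/mol to -0.6 kcal/mol; this step is among those counted and lies inside that span. With a further step of this class in hand, the reaction energy at ωB97M-V/def2-TZVP is estimated as the one at B3LYP-D3(BJ)/def2-SVP less 2.0 kcal/mol, usually to within 1.4 kcal/mol, as far as that span reaches from the median; that margin is on the change of level alone; the margin, 1.4 kcal/mol, is more than half of the median's 2.0 kcal/mol: the rule tells which way the reaction energy shifts rather than by how much. On this step -44.6 kcal/mol less 2.0 kcal/mol gives -46.6 kcal/mol, which is the value computed at ωB97M-V/def2-TZVP to the tenth; the rule aside, 2.0 kcal/mol separates the value at B3LYP-D3(BJ)/def2-SVP from the value at ωB97M-V/def2-TZVP.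

How often such an estimate holds was counted on some computed cases of the class; for further cases it may hold less often.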